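The bonds to be made and broken in `CNC(=O)[CH2:8][CH2:6][Se@:2](C)=[O:5]>>CNC(=O)[CH:8]=[CH2:6].C[Se:2][OH:5]` are these: H8-O5 forms, H8-C8 breaks, C6-Se2 breaks, Se2-O5 drops to a single bond, and C8-C6 rises to a double bond. The step drawn here, read from left to right, is a selenoxide syn elimination.

The reactant is a small open-chain molecule with a different functional group at each end. At one end stands a secondary amide: a carbonyl carbon bonded to an oxygen and to a nitrogen, and that nitrogen carries a methyl group and one hydrogen. At the other end stands the selenium atom Se2, which bears three groups: a methyl group, the oxygen O5 and the chain carbon C6. Se2 is drawn as a stereocentre. Two methylene carbons link the two ends. C8 is bonded to the amide carbonyl carbon and to C6, and it bears two hydrogens, one of them the named H8. C6 is bonded to C8 and to Se2, and it also bears two hydrogens. O5 is bonded to Se2 alone and carries no hydrogen in the reactant. The reacting atoms thus form one connected line: H8 on C8, C8 on C6, C6 on Se2, Se2 on O5. No bond of the amide group changes, and none of the methyl group on Se2.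

Two molecules come out of the step. The new double bond C8-C6 gives `[CH2:6]=[CH:8]C(=O)NC`, in which C8 bears one hydrogen and the amide group, and C6 is a methylene end. The new bond H8-O5 gives `C[Se:2][OH:5]`, in which Se2 bears its methyl group and a hydroxyl group.

Geometries from B3LYP-D3(BJ)/def2-SVP; on them electronic energies in the gas phase, barriers from the reactant at its lowest located minimum. The barrier of this step: 20.2 kcal/mol at B3LYP/def2-SVP; 20.7 kcal/mol at B3LYP-D3(BJ)/def2-SVP; the move, +0.5 kcal/mol. Over 62 steps of the class, computed alike, that change has a median of +0.7 kcal/mol; its middle eight tenths run from +0.1 kcal/mol to +1.1 kcal/mol: this step lies inside that span. Add the class's median to a barrier at B3LYP/def2-SVP: in eight of ten or more of these steps the sum lay within 0.6 kcal/mol of the barrier at B3LYP-D3(BJ)/def2-SVP; on a next step of the class allow for as much. This step's own sum, 20.9 kcal/mol, misses its barrier at B3LYP-D3(BJ)/def2-SVP by 0.2 kcal/mol: within the allowance; with nothing added the two barriers lie 0.5 kcal/mol apart; this step is itself among the 62 steps counted. This step's barrier is better taken from ωB97M-V/def2-TZVP, which on the same geometries gives 27.9 kcal/mol.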